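I start with the drawing: `C/[N+:7]([O-:3])=[CH:9]/c1ccccc1Cl.C[C:4]#[C:1]CO>>C[N:7]1[O:3][C:4](C)=[C:1](CO)[C@H:9]1c1ccccc1Cl`. C9 carries one hydrogen and a phenyl ring with a chlorine on the ring carbon next to the point of attachment. N7 carries a methyl group, with the positive formal charge on N7 and the negative one on O3. C4 carries a methyl group. C1 carries a hydroxymethyl group. I commit to the bonds: C9-C1 forms and O3-C4 forms, so a ring of five atoms closes. C9-N7 drops to a single bond, and C1-C4 drops from a triple to a double bond. The step drawn here, read from left to right, is a 1,3-dipolar cycloaddition of a nitrone to an alkyne.

How high should the climb be? The forecaster reasoned that the linear alkyne would have to bend both substituents in the transition state. It reasoned that two alkyl-type groups would offer no strong electronic bias. The forecaster expected the aryl group on C9 to steady the starting nitrone through conjugation and to raise the barrier slightly. It expected the chlorine to encumber the forming carbon-carbon bond.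

And the reaction energy? The forecaster reasoned that trading two pi bonds for two sigma bonds would be strongly exothermic. It expected the lost aryl conjugation and the weak nitrogen-oxygen single bond to temper that.

Now I need numbers. Unless something else is named, an energy here is an electronic energy at ωB97M-V/def2-TZVP on geometries from B3LYP-D3(BJ)/def2-SVP in the gas phase and a barrier is counted from the separated molecules. In the calculation the climb comes out as a 14.1 kcal/mol barrier at ωB97M-V/def2-TZVP//B3LYP-D3(BJ)/def2-SVP in the gas phase, in electronic energy, above the separated molecules. The blind forecast of 22.0 kcal/mol for the barrier in electronic energy above the separated molecules at ωB97M-V/def2-TZVP//B3LYP-D3(BJ)/def2-SVP in the gas phase was 7.9 kcal/mol too high.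

I move along the kinds of energy now, one at a time. Next comes a 15.1 kcal/mol barrier at ωB97M-V/def2-TZVP//B3LYP-D3(BJ)/def2-SVP in the gas phase, in electronic energy with zero-point energy, above the separated molecules. After it I write down a 14.6 kcal/mol barrier at ωB97M-V/def2-TZVP//B3LYP-D3(BJ)/def2-SVP in the gas phase, in enthalpy, above the separated molecules. Then I have a 29.3 kcal/mol barrier at ωB97M-V/def2-TZVP//B3LYP-D3(BJ)/def2-SVP in the gas phase, in free energy (harmonic, 1 atm), above the separated molecules. Beside it stands a 29.4 kcal/mol barrier at ωB97M-V/def2-TZVP//B3LYP-D3(BJ)/def2-SVP in the gas phase, in free energy (low modes after Grimme, 1 atm), above the separated molecules. A standard state names the pressure or concentration at which each molecule is counted, and for dissolved molecules that is a fixed concentration. With that change I note a 27.4 kcal/mol barrier at ωB97M-V/def2-TZVP//B3LYP-D3(BJ)/def2-SVP in the gas phase, in free energy (harmonic, 1 M), above the separated molecules. Its partner is a 27.6 kcal/mol barrier at ωB97M-V/def2-TZVP//B3LYP-D3(BJ)/def2-SVP in the gas phase, in free energy (low modes after Grimme, 1 M), above the separated molecules.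

So far every count began at the separated molecules. The two partners also form a complex at the reactant end of the path, and I count from that minimum now. From there I get a 21.8 kcal/mol barrier at ωB97M-V/def2-TZVP//B3LYP-D3(BJ)/def2-SVP in the gas phase, in electronic energy, above the complex of the two partners. The same start gives a 24.2 kcal/mol barrier at ωB97M-V/def2-TZVP//B3LYP-D3(BJ)/def2-SVP in the gas phase, in free energy (harmonic, 1 M), above the complex of the two partners. How far apart do the two zeros lie? Counted from the complex of the two partners the barrier in electronic energy at B3LYP-D3(BJ)/def2-SVP in the gas phase is 11.8 kcal/mol higher than counted from the separated molecules. The depth of the complex is no sharp number here: in a double-zeta basis close partners borrow each other's basis functions, and that lowers both the complex and the transition state by a few kcal/mol against the separated molecules.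

I turn to where the step leads. The calculation has a reaction energy of -41.0 kcal/mol at ωB97M-V/def2-TZVP//B3LYP-D3(BJ)/def2-SVP in the gas phase, in electronic energy, between the minima at the two ends of the path. It also has a reaction energy of -34.6 kcal/mol at B3LYP-D3(BJ)/def2-SVP in the gas phase, in electronic energy, between the minima at the two ends of the path. It likewise has a reaction energy of -50.7 kcal/mol at ωB97M-V/def2-TZVP//B3LYP-D3(BJ)/def2-SVP in the gas phase, in electronic energy, between the separate, relaxed molecules of the two sides. The blind forecast of -45.0 kcal/mol for the reaction energy in electronic energy between the separate, relaxed molecules of the two sides at ωB97M-V/def2-TZVP//B3LYP-D3(BJ)/def2-SVP in the gas phase was 5.7 kcal/mol too high.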